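Let us begin with what the forecaster could see: the structures, the bonds that change, the level and the medium, but none of the calculated numbers. We put the step on the board: `c1(F)ccc(-c2c(-c3ccnc(NC4CCCC4)n3)c3c[c:5]([Cl:9])ccn3n2)cc1.c1cc[n-:6]c1>>c1(-c2ccnc(n2)NC2CCCC2)c2c[c:5](-[n:6]3cccc3)ccn2nc1-c1ccc(cc1)F.[Cl-:9]`. In the substrate, Cl9 is bonded to the ring carbon C5, and in the pyrrolide the negative charge is drawn on N6. In the product, C5 is bonded to N6, and chloride stands alone. The C5-N6 bond forms and the C5-Cl9 bond breaks. What happens here is an attack of an anion at a halogen-bearing aromatic carbon.

The forecaster reasoned that C5 could pass negative charge toward the pyrazole nitrogen and the pyrimidine substituent. It judged that activation to be weak, since the bridgehead nitrogen would donate its lone pair into the ring. With chloride as a good leaving group, the forecaster expected a concerted step with a single transition state. The forecaster thought that pyrrolide would be a soft, weakly basic nucleophile. The forecaster reasoned that the anion would go undamped in the gas phase. The attraction binding the two partners should be lost in part at the saddle point. The forecaster argued that the poorly activated ring and the stabilised nucleophile would weigh more heavily on the barrier.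

For the geometry, the forecaster reasoned that a ring carrying little charge would demand substantial loss of chloride at the transition state, so C5-Cl9 should be clearly stretched. The C5-N6 bond should be well developed there, but it should remain longer than in the product.

Now we turn to the calculation. The neural network potential OrbMol v2 gave the coordinates and energies. Barriers start from the complex of the two partners, as gas-phase electronic energy. For the height of the step, we write down an 11.7 kcal/mol barrier. The blind forecast of 24.0 kcal/mol for the barrier lies 12.3 kcal/mol over the calculated value. Beside it on the board goes a reaction energy that comes to -40.5 kcal/mol between the two end minima, the products staying together as one complex. The barrier is counted from one conformer and arrangement of the partners, and a lower one may exist.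

Next we look at the two bonds. Charges and Wiberg bond orders stem from GFN2-xTB. For the bond to nitrogen, the saddle point shows a bond order of 0.31 for C5-N6 at the saddle point. The product has C5-N6 at 1.40 Å at the product end of the path, and the saddle point has C5-N6 of length 2.10 Å at the saddle. The forecast of 1.85 Å for C5-N6 is 0.25 Å shorter than the calculated value.

We turn to the bond to chlorine, where the saddle point shows a bond order of 0.94 for C5-Cl9. The reactant has C5-Cl9 measuring 1.73 Å at the reactant end of the path, and the saddle point has a C5-Cl9 distance of 1.76 Å in the transition structure. The forecast of 2.15 Å for C5-Cl9 is 0.39 Å longer than the calculated value. The potential imitates ωB97M-V with def2-TZVPD. To match DFT on similar steps, the energy of the saddle point was lowered by three tenths of a kcal/mol.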